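Notes to self on the furan and aldehyde pair. Structures first: `Br[c:5]1[cH:1][cH:6]o[cH:9]1.c1coc([CH:2]=[O:7])n1>>Br[C:5]1=[CH:1][C@H:6]2O[C@@H:9]1[O:7][C@@H:2]2c1ncco1` for the oxazol-2-yl member and `Br[c:5]1[cH:1][cH:6]o[cH:9]1.FC(F)[CH:2]=[O:7]>>FC(F)[C@@H:2]1[C@@H:6]2O[C@@H:9]([C:5](Br)=[CH:1]2)[O:7]1` for the difluoromethyl member. The furan `Br[c:5]1[cH:1][cH:6]o[cH:9]1` is common to both and carries bromine on C5, next to C9. Its two carbons beside the ring oxygen, C6 and C9, are where the aldehyde attaches: C6-C2 forms and C9-O7 forms. C2-O7 drops to a single bond. The one change is in the aldehyde, `[O:7]=[CH:2]c1ncco1` against `[O:7]=[CH:2]C(F)F`. The varied group sits on C2, an atom that takes on a new bond.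

The forecaster reasoned that the barrier would be governed by how electrophilic the carbonyl carbon would be. It reasoned that the difluoromethyl group would pull density out of the carbonyl, and that it would offer no conjugation to stabilise the aldehyde. The forecaster thought that the oxazol-2-yl ring would withdraw as well but would stabilise its aldehyde by conjugation. That conjugation should be partly lost as C2 turns tetrahedral. The forecaster expected the difluoromethyl member to have the lower barrier, and it guessed a size for the gap.

Energies are given in electronic energy at ωB97M-V/def2-TZVP//B3LYP-D3(BJ)/def2-SVP in the gas phase and a barrier is counted from the separated molecules, unless something else is named. The blind forecast that the difluoromethyl member would have the lower barrier holds: the barrier in electronic energy above the separated molecules at ωB97M-V/def2-TZVP//B3LYP-D3(BJ)/def2-SVP in the gas phase for the oxazol-2-yl member, 22.5 kcal/mol, is higher than that for the difluoromethyl member, 18.5 kcal/mol. As for the size of the gap, the blind forecast of 3.0 kcal/mol for the gap by which the difluoromethyl member would lie below the other, both barriers taken in electronic energy above the separated molecules at ωB97M-V/def2-TZVP//B3LYP-D3(BJ)/def2-SVP in the gas phase, came out 1.0 kcal/mol too small, which counts as a hit. With the group on C2 swapped, the barrier in electronic energy above the separated molecules at ωB97M-V/def2-TZVP//B3LYP-D3(BJ)/def2-SVP in the gas phase of the oxazol-2-yl member lies 4.0 kcal/mol above that of the difluoromethyl member.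

Now the transition states. The charges are IAO charges and the bond orders are of Wiberg's kind, in the IAO basis, at B3LYP-D3(BJ)/def2-SVP. The bonds to ask about are C6-C2 and C9-O7. C2 bears the varied group, and O7 is the carbonyl oxygen. Across the two forming bonds and their four atoms, the two members are about the same in the mean share of their change in bond order that the two forming bonds have made, the charge on C6, the charge on C9, the charge on C2 and the charge on O7, all at the transition state. Inside the difluoromethyl member, C6-C2 is further along than C9-O7 at the transition state of the difluoromethyl member. On how evenly the two bonds change, the synchronicity at the transition state of the difluoromethyl member, 0.78, is smaller than that at the transition state of the oxazol-2-yl member, 0.88. For the place on the path, the transition state is central in both members. At the product end, the reaction energy in electronic energy between the separate, relaxed molecules of the two sides at ωB97M-V/def2-TZVP//B3LYP-D3(BJ)/def2-SVP in the gas phase for the difluoromethyl member, -6.8 kcal/mol, is lower than that for the oxazol-2-yl member, -0.4 kcal/mol. A second pair of barriers closes these notes: the barrier in electronic energy above the separated molecules at B3LYP-D3(BJ)/def2-SVP in the gas phase for the difluoromethyl member, 16.2 kcal/mol, is lower than that for the oxazol-2-yl member, 22.6 kcal/mol.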